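As drawn, `O=C[C:4]#[N+:8][S-:2].CC(=O)c1ccc([C:9]#[CH:1])cc1>>CC(=O)c1ccc(-[c:9]2[c:4](C=O)[n:8][s:2][cH:1]2)cc1` places a formyl group directly on C4, the carbon of the nitrile sulfide `O=C[C:4]#[N+:8][S-:2]`, and an aryl ring directly on C9, the inner carbon of the alkyne `[CH:1]#[C:9]c1ccc(C(C)=O)cc1`. C1, the outer alkyne carbon, bears one hydrogen atom. S2 is a terminal atom, bonded only to N8, and carries the formal negative charge. N8 stands between C4 and S2 and carries the formal positive charge. The two formal charges cancel, and the nitrile sulfide is neutral overall. The aryl ring is a six-membered benzene ring that bears an acetyl group at the para position. Neither the formyl group nor the acetyl group contains a reacting atom. As drawn, from left to right, this step is a 1,3-dipolar cycloaddition of a nitrile sulfide to an alkyne.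

Two bonds form. C4-C9 joins the carbon that bears the formyl group to the carbon that bears the aryl ring, and S2-C1 joins the sulfur atom to the carbon that bears the hydrogen atom. No bond breaks as drawn. C4-N8 and C9-C1 are drawn as triple bonds in the reactants and as ring bonds in the product. The product `CC(=O)c1ccc(-[c:9]2[cH:1][s:2][n:8][c:4]2C=O)cc1` holds a five-membered ring of three carbon atoms, one nitrogen atom and one sulfur atom. Read around that ring, the sequence is C9, C4, N8, S2, C1, and back to C9. In the nitrile sulfide, C4 has the formyl carbon and N8 as neighbours; in the product it has these two and C9. In the alkyne, C9 has C1 and the aryl ring as neighbours; in the product it has these two and C4. S2 has the single neighbour N8 in the nitrile sulfide and the two neighbours N8 and C1 in the product. The formyl group and the aryl ring end on neighbouring ring atoms, C4 and C9. The hydrogen atom stays on C1, which is bonded to S2. N8 bears no substituent in the product. The acetyl group appears unchanged, and the product carries no formal charges.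

A bond's progress is the share made of its change in Wiberg bond order from end to end of the path; the energies, electronic, in the gas phase, at B3LYP-D3(BJ)/def2-SVP, count from the complex of the two partners. 15.8 kcal/mol up to the saddle point, -73.8 kcal/mol from end to end of the path. At the saddle point C4-C9 measures 2.32 Å (bond order 0.23) and S2-C1 measures 2.68 Å (bond order 0.24). There the two forming bonds have come 20% of their way on the mean; in its class, 205 steps computed alike, the median is 18% and eight of ten lie between 16% and 20%: this step lies at the upper edge of that span, within a point of its end. Halved at the median of their reaction energies, -75.4 kcal/mol, these steps show a median of 17% at the saddle points of the more downhill half and of 19% in the other half: in this class the bonds have come less far at the saddle points of the more downhill steps; this step is of the less downhill half. Three classes computed alike, in the order of their median reaction energies, each with that median and with the median of how far the bonds have come at its saddle points: this step's class, 205 steps: -75.4 kcal/mol, 18%; a ring closure of an alpha-diazoimine to a 1,2,3-triazole, 54 steps: -22.4 kcal/mol, 20%; a loss of dihydrogen from a five-membered ring (a 1,4-elimination across the ring), 128 steps: +10.1 kcal/mol, 47%. On a next step of this step's class allow for 2 points to either side of the class's median: eight of ten or more of its steps lie within that; less far the more downhill that next step is. B3LYP-D3(BJ)/def2-SVP puts this step's reaction energy too high: on the same geometries ωB97M-V/def2-TZVP gives -84.9 kcal/mol. At ωB97M-V/def2-TZVP the median reaction energy for this step's class would be about -83 kcal/mol in place of -75.4 kcal/mol.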